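`N#CC[N:8]=[N+:2]=[N-:3].O=C(C(F)(F)F)[CH:1]=[CH2:4]`

Which atoms join in this step, and what does each molecule look like on either side of it?

N8 of the azide bears a cyanomethyl group, and C1 of the alkene bears a trifluoroacetyl group: `N#CC[N:8]=[N+:2]=[N-:3].O=C(C(F)(F)F)[CH:1]=[CH2:4]>>N#CC[N:8]1[N:2]=[N:3][C@H:1](C(=O)C(F)(F)F)[CH2:4]1`.

The step drawn here, read from left to right, is a 1,3-dipolar cycloaddition of an azide to an alkene.

On the left stand two molecules. One is cyanomethyl azide, a chain of three nitrogens in the order N8, N2, N3, drawn with a formal plus charge on N2 and a formal minus charge on N3. The other is a ketone whose carbonyl carbon joins the trifluoromethyl group to the alkene; C1 holds one hydrogen, and C4 is the methylene end of that alkene. On the right stands one molecule, with a five-membered ring of N8, N2, N3, C1 and C4. Two bonds are new: N8-C4 forms between the nitrogen with the side chain and the methylene end, and N3-C1 forms between the terminal nitrogen and the carbon with the carbonyl group. N8-N2 drops to a single bond. C4-C1 drops to a single bond. The formal charges of the azide are gone from the product. C1 now has four different neighbours, namely hydrogen, N3, C4 and the carbonyl carbon, and the product is drawn with one configuration at that centre.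

One set of geometries, optimised at B3LYP-D3(BJ)/def2-SVP, serves both levels; a reaction energy is the difference between the separate, relaxed molecules of the two sides; the energies are electronic, in the gas phase.

This step's reaction energy is -20.8 kcal/mol at B3LYP/def2-SVP and -27.0 kcal/mol at B3LYP-D3(BJ)/def2-SVP, a shift of -6.2 kcal/mol.

Within the class, over 636 counted steps, the same change of level shifts the reaction energy by -7.5 kcal/mol in the median, by -9.2 kcal/mol to -6.0 kcal/mol in eight of ten; this step, one of those counted, lies inside that span.

On a further step of the class, take 7.5 kcal/mol off the value at B3LYP/def2-SVP, and the result estimates its reaction energy at B3LYP-D3(BJ)/def2-SVP, usually to within 1.7 kcal/mol, as far as that span reaches from the median; the margin is on the shift between the two levels alone, not on how accurate either level is.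

Applied to this step, the rule turns -20.8 kcal/mol into -28.3 kcal/mol (less 7.5 kcal/mol), where B3LYP-D3(BJ)/def2-SVP gives -27.0 kcal/mol; the difference, 1.3 kcal/mol, is inside the margin.

How often such an estimate holds was counted on some computed cases of the class; for further cases it may hold less often.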